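Which bonds must be made, and which must change, when the two molecules of `O=[C:3]=[CH2:8].CC([Si](C)(C)C)=[C:5]=[O:4]>>C/C([Si](C)(C)C)=[C:5]1\[CH2:8][C:3](=O)[O:4]1` join?

The step drawn here, read from left to right, is a [2+2] cycloaddition of two ketenes to a 4-alkylidene beta-lactone (the diketene type).

C8-C5 forms between the two molecules, and C3-O4 forms between them as well. C8-C3 drops to a single bond, and C5-O4 drops to a single bond. No bond breaks as drawn: every atom of both molecules is found in the product.

The left-hand molecule is the parent ketene. C8 is its methylene end, bearing two hydrogens, and C3 is its central carbon, double-bonded to C8 and to an oxygen that carries no label. The right-hand molecule is a ketene too. Its central carbon is C5, double-bonded to O4 and to another carbon. That carbon bears a methyl group and a trimethylsilyl group, and none of its bonds changes in this step. Each molecule gives one pair of adjacent atoms to the new ring: C8 and C3 from the parent ketene, C5 and O4 from its substituted partner.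

The product holds a four-membered ring of C5, C8, C3 and O4. C8 is now a ring methylene between C5 and C3, with its two hydrogens. C3 bears the unlabelled oxygen as a carbonyl group and is singly bonded to O4, the ring oxygen. C5 bears the double bond that leads out of the ring, to the carbon with the methyl and trimethylsilyl groups.

Both barriers count from the separated molecules, at B3LYP-D3(BJ)/def2-SVP in the gas phase, with geometries and harmonic frequencies of that level; in this class two molecules meet at the saddle point. Added here is the change in zero-point energy, the energy that a molecule's vibrations keep even at absolute zero. 24.9 kcal/mol in electronic energy, 26.5 kcal/mol with zero-point energy: a correction of +1.6 kcal/mol. Over 272 counted reactions of the class: a median of +1.3 kcal/mol, +0.8 kcal/mol to +1.9 kcal/mol for four in five. Among these reactions a correction of +1.3 kcal/mol brought the electronic barrier to the one with zero-point energy, within a margin of 0.6 kcal/mol, in at least four cases in five. Here: 26.2 kcal/mol by the sum, 26.5 kcal/mol by the calculation: 0.3 kcal/mol apart, inside the margin.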